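The bonds to make and break sit in `CC/[N:2]=[C:1](\C)[N:9](C(C)C)[C:8](C)=O>>CC[N:2](/[C:1](C)=[N:9]/C(C)C)[C:8](C)=O`: C8-N2 forms and C8-N9 breaks. The step drawn here, read from left to right, is a 1,3-shift of an acyl group between the two nitrogens of an amidine. The left-hand molecule is an amidine whose central carbon, C1, bears a methyl group. C1 is double-bonded to N2, which carries an ethyl group, and single-bonded to N9, which carries an isopropyl group and an acetyl group. C8 is the carbonyl carbon of that acetyl group, with its oxygen and a methyl group on it. The right-hand molecule is also an amidine with a methyl group on C1. There C8 stands on N2, beside the ethyl group, and the isopropyl group is the one substituent on N9 besides C1. In the same step, N9-C1 rises to a double bond and C1-N2 drops to a single bond. N2 has two neighbours on the left and three on the right; N9 has three on the left and two on the right. Barriers are heights above the reactant at its lowest located minimum; nothing was optimised in a solvent model: the gas-phase geometries are kept, and the energy in such a model is computed on them as they are; every barrier here is an electronic energy at B3LYP-D3(BJ)/def2-SVP. The barrier of this step is 27.0 kcal/mol in the gas phase, 24.7 kcal/mol in a conductor-like polarizable continuum model of acetonitrile, a shift of -2.3 kcal/mol with the change of medium. Among the steps counted for the class, 86 in all, the median shift of the barrier is -2.1 kcal/mol; eight of ten lie between -3.8 kcal/mol and -0.8 kcal/mol; this step, itself counted, lies within that span. With a further step of the class in view, the barrier in the conductor-like model of acetonitrile is estimated as the one in the gas phase less 2.1 kcal/mol; the margin that goes with the estimate is 1.7 kcal/mol, the span's greatest distance from the median; the margin speaks of the shift alone and leaves open whether the continuum model is right; the margin of this class is larger than half of its median shift (1.7 kcal/mol against 2.1 kcal/mol): in eight of ten counted steps the barrier shifts the same way, by -3.8 kcal/mol at one end and -0.8 kcal/mol at the other. Carried out on this step, the rule gives 27.0 kcal/mol less 2.1 kcal/mol, that is 24.9 kcal/mol; in the conductor-like model of acetonitrile the calculation finds 24.7 kcal/mol, a distance of 0.2 kcal/mol, inside the margin; the barrier in the gas phase, left as it is, lies 2.3 kcal/mol from the value computed in the conductor-like model of acetonitrile.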